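What has to happen to the atoms in `Clc1cccc[c:9]1[N+:7]#[C-:8]>>Clc1cccc[c:9]1[C:8]#[N:7]`, and how high is the barrier on the way?

As drawn, from left to right, this step is a rearrangement of an isocyanide to a nitrile.

Start with the bonds: C9-C8 forms and C9-N7 breaks. Both belong to the same ring carbon, C9, which is the atom to keep your eye on. Let us now go through what surrounds it.

The reactant is built on a benzene ring of six carbons, and C9 is one of them. In the reactant, C9 holds a single bond to N7, the one nitrogen in the molecule. N7 is joined in turn to C8 by a triple bond. The drawing gives N7 a formal positive charge and C8 a formal negative charge, and C8 is the end of the chain, bonded to N7 alone. The group on the ring is therefore attached through its nitrogen.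

Next, look at the rest of the ring. The ring carbon beside C9 bears a chlorine atom, and the other four ring carbons each bear a hydrogen. Neither of the two changing bonds touches the chlorine atom or those hydrogens, and they stand in the same places on both sides of the arrow. N7 and C8 are joined by a triple bond on both sides as well. Every atom of the reactant appears in the product, so nothing enters or leaves.

What is new in the product is the link from C9 to C8: the ring now carries a cyano group attached through its carbon, N7 is the end of the chain, and neither C8 nor N7 bears a formal charge.

B3LYP-D3(BJ)/def2-SVP, gas phase, for energies, geometries and harmonic frequencies alike; in this class one molecule passes through the saddle point, and both barriers count from the reactant at its lowest located minimum.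

Zero-point energy is what a molecule's vibrations keep at absolute zero; a barrier takes in its change from starting point to saddle point.

In electronic energy 41.9 kcal/mol, with zero-point energy 40.3 kcal/mol: this reaction's correction comes to -1.6 kcal/mol.

192 reactions of the class are counted: their median correction is -1.6 kcal/mol, and four of five run from -1.8 kcal/mol to -1.6 kcal/mol.

A margin of 0.2 kcal/mol around the electronic barrier less 1.6 kcal/mol took in at least four in five of these reactions: keep it for a further reaction.

41.9 kcal/mol less 1.6 kcal/mol leaves 40.3 kcal/mol; computed: 40.3 kcal/mol; the gap, 0.0 kcal/mol, lies inside the margin.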